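`[CH:9]#[N+:6][NH-:5].COC(=O)c1ccc([C:8]#[CH:7])cc1>>COC(=O)c1ccc(-[c:8]2[cH:9][n:6][nH:5][cH:7]2)cc1`

`[CH:9]#[N+:6][NH-:5].Fc1c(F)c(F)c([C:8]#[CH:7])c(F)c1F>>Fc1c(F)c(F)c(-[c:8]2[cH:9][n:6][nH:5][cH:7]2)c(F)c1F`

As drawn, from left to right, either reaction is a 1,3-dipolar cycloaddition of a nitrile imine to an alkyne.

Same in both: the nitrile imine, a chain of C9, N6 and N5. C9 carries one hydrogen and is triple-bonded to N6, N6 has the positive formal charge, and N5 has the negative formal charge and one hydrogen. Also the same in both: the alkyne core, with C7 as its terminal carbon, carrying one hydrogen, and C8 as its inner carbon. Two bonds form in each reaction: C9-C8 and N5-C7. Nothing breaks as drawn. C9-N6 and C8-C7 are triple bonds in the reactants and ring bonds in the products.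

The one change is the aryl group on C8, an atom that gains a bond, so the group sits directly on a reacting atom. In the 4-(methoxycarbonyl)phenyl member it is a benzene ring with a methyl ester on the ring carbon opposite the point of attachment, so the ester is further off. In the pentafluorophenyl member it is a benzene ring with fluorine on each of the five other ring carbons.

Products: each is a five-membered ring running C8, C9, N6, N5, C7 and back to C8, with the two nitrogens adjacent. N5 keeps its hydrogen, C9 and C7 have one hydrogen each, and the aryl group stays on C8.

Both members' barriers are counted from the separated molecules; one set of geometries, from B3LYP-D3(BJ)/def2-SVP, serves both kinds of energy, and the harmonic frequencies come from there too; at 1.0 kcal/mol or less a gap counts as too close to call; all barriers here come from one level, B3LYP-D3(BJ)/def2-SVP, in the gas phase; to get the zero-point-corrected energy, the harmonic vibrations' zero-point energy is added to the electronic energy.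

In electronic energy one finds a barrier of 6.7 kcal/mol for the 4-(methoxycarbonyl)phenyl member and of 5.2 kcal/mol for the pentafluorophenyl member; between the two lies a gap of 1.5 kcal/mol, the pentafluorophenyl member being the lower.

In the zero-point-corrected energy the barrier is 7.7 kcal/mol for the 4-(methoxycarbonyl)phenyl member and 6.3 kcal/mol for the pentafluorophenyl member, a gap of 1.4 kcal/mol with the pentafluorophenyl member as the lower.

From electronic energy to the zero-point-corrected energy the 4-(methoxycarbonyl)phenyl member's barrier moves by +1.0 kcal/mol and the pentafluorophenyl member's by +1.1 kcal/mol; taken as the pentafluorophenyl member's barrier less the 4-(methoxycarbonyl)phenyl member's, the gap is -1.5 kcal/mol in electronic energy and -1.4 kcal/mol in the zero-point-corrected energy, a move of 0.1 kcal/mol.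

With 107 pairs of 111 reactions of this class counted, a gap moves by 0.1 kcal/mol in the median where a barrier moves by 0.9 kcal/mol (sizes alone), and by 0.2 kcal/mol or less in eight pairs of ten; taken over the 50 pairs whose gap is called in electronic energy: the same order in the zero-point-corrected energy in 50, the other order in none, too close to call in none; this pair is one of those counted.

Turning to a further pair of the class, take the gap in electronic energy as the estimate of the gap in the zero-point-corrected energy, usually to within 0.2 kcal/mol; the barriers themselves move at least twice as far: 0.9 kcal/mol in the median against 0.1 kcal/mol; none of these numbers says how accurate the harmonic treatment is.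

Worked on this pair: a move of 0.1 kcal/mol, within the allowance of 0.2 kcal/mol; the pair's order holds: the pentafluorophenyl member has the lower barrier in electronic energy and in the zero-point-corrected energy.

How often such an estimate holds was counted on some computed cases of the class; for further cases it may hold less often.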